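The first thought on seeing `C[N:9]([SiH3:6])[C:1](OCC#N)=[O:4]>>C/[N:9]=[C:1](\OCC#N)[O:4][SiH3:6]` is of a silicon atom changing partners between two neighbours of one carbon. The step drawn here, read from left to right, is a 1,3-shift of a silyl group from nitrogen to oxygen. In the reactant N9 carries a methyl group, the silyl group and C1. C1 also holds the doubly bonded O4 and an alkoxy oxygen whose chain ends in a cyano group. Si6-O4 forms and Si6-N9 breaks, while N9-C1 rises to a double bond and C1-O4 drops to a single bond.

The forecaster pictured silicon bridged between nitrogen and oxygen in a cyclic arrangement. It reasoned that silicon would become five-coordinate at the saddle point and would tolerate that bridging well. The forecaster expected O4 to be a good acceptor for silicon because a silicon-oxygen bond should be considerably stronger than a silicon-nitrogen bond. It argued that the alkoxy group on C1 would donate electron density into the carbonyl and raise the nucleophilicity of O4. The forecaster thought that the cyano-bearing chain would pull a little density away and slightly blunt this effect. It assumed that the methyl group on N9 would make nitrogen a somewhat poorer leaving partner. The forecaster reasoned that the barrier should lie below that of a simple amide. It expected a cost all the same because nitrogen would have to pyramidalize partly and then planarize.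

For the geometry, the forecaster reasoned that silicon would readily expand its coordination and that the breaking and forming would run nearly in synchrony. It expected both partial bonds to be stretched by similar amounts over their equilibrium values. The forecaster reasoned that the partial bond to nitrogen would be somewhat longer than the one to oxygen because the new bond should be the shorter one. It concluded that the transition state would be central.

Now the calculation, beginning with the shape of the route. The path runs in one stage. The starting structure carries Si6-N9 at 1.79 Å at the reactant end of the path, and the optimised saddle point has Si6-N9 at 2.04 Å at the transition state. The forecast of 2.05 Å for Si6-N9 came out 0.01 Å too long, which counts as a hit. On the oxygen side the same structure has Si6-O4 at 1.94 Å. The forecast of 1.95 Å for Si6-O4 came out 0.01 Å too long, which counts as a hit. The path ends with Si6-O4 at 1.72 Å at the product end of the path.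

The electronic side of the shift comes next. The charges are IAO charges and the bond orders are of Wiberg's kind, in the IAO basis, at B3LYP-D3(BJ)/def2-SVP. Around the moving group, the calculation sets Si6 with a charge of 0.76 e at the reactant end of the path against Si6 with a charge of 0.80 e at the transition state. The atom being left has N9 with a charge of -0.44 e at the reactant end of the path and N9 with a charge of -0.38 e at the transition state. The atom being reached has O4 with a charge of -0.50 e at the reactant end of the path and O4 with a charge of -0.55 e at the transition state. The two links to silicon show an Si6-O4 bond order of 0.43 and an Si6-N9 bond order of 0.44. Within the central unit of the carbamate stand an N9-C1 bond order of 1.50 and a C1-O4 bond order of 1.26. Si6-O4 stands at 60% of its change in bond order, and Si6-N9 stands at 49% of its change in bond order. On average the two forming and breaking bonds stand at 54% of their change in bond order. The blind forecast that the transition state would be central holds: the saddle point is central.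

The energies remain, and a convention goes with them: unless something else is named, an energy here is an electronic energy at ωB97M-V/def2-TZVP on geometries from B3LYP-D3(BJ)/def2-SVP in the gas phase, and a barrier is counted from the reactant at its lowest located minimum. The step as drawn carries a reaction energy of 11.5 kcal/mol in electronic energy between the separate, relaxed molecules of the two sides at ωB97M-V/def2-TZVP//B3LYP-D3(BJ)/def2-SVP in the gas phase. Turning to the surroundings, going from the gas phase to the SMD (solvation model based on density) continuum model of acetonitrile at B3LYP-D3(BJ)/def2-SVP, in electronic energy, moves the barrier, counted from the reactant at its lowest located minimum, by 0.6 kcal/mol, which counts as about the same. For the second medium, going from the gas phase to the SMD (solvation model based on density) continuum model of toluene at B3LYP-D3(BJ)/def2-SVP, in electronic energy, moves the barrier, counted from the reactant at its lowest located minimum, by 0.1 kcal/mol, which counts as about the same. Keeping the structures of the saddle point and of the minima on both sides as B3LYP-D3(BJ)/def2-SVP gave them, the barrier in electronic energy above the reactant at its lowest located minimum in the gas phase is 22.1 kcal/mol at B3LYP-D3(BJ)/def2-SVP, 23.8 kcal/mol at M06-2X/6-311+G(d,p), 20.6 kcal/mol at M06-2X/6-31G(d), 20.7 kcal/mol at ωB97X-D/def2-TZVP and 19.4 kcal/mol at ωB97M-V/def2-TZVP. The blind forecast of 22.0 kcal/mol for the barrier in electronic energy above the reactant at its lowest located minimum at ωB97M-V/def2-TZVP//B3LYP-D3(BJ)/def2-SVP in the gas phase came out 2.6 kcal/mol too high.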